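Which bonds have to be made and broken, atom by atom, in `CN(C)C(=O)[C:6]1=[CH:5][C@H:3]2[CH2:2][CH2:10][C@@H:11]1[C:4](C#N)=[C:7]2C#N>>CN(C)C(=O)[c:6]1[cH:5][cH:3][c:7](C#N)[c:4](C#N)[cH:11]1.[CH2:2]=[CH2:10]`?

As drawn, from left to right, this step is a retro-Diels-Alder loss of an alkene from a bicyclooctadiene to an arene.

Two bonds have to break, C3-C2 and C11-C10, and no pair of atoms that is unbonded on the left is bonded on the right. The reactant is a neutral bicyclic diene. C3 and C11 are its bridgeheads, each bearing one hydrogen, and three two-atom bridges join them: C2-C10, C5-C6 and C4-C7. The bridge C2-C10 is saturated, with two hydrogens on each carbon, and both breaking bonds run from a bridgehead to this bridge. Once C3-C2 and C11-C10 are gone, that bridge stands apart as the second product, ethene, and C10-C2 rises to a double bond. Of the eight carbons in the bicyclic skeleton, two end up in ethene and six in the arene. Those six, C3, C5, C6, C11, C4 and C7, make up its single benzene ring. C3-C5, C3-C7, C6-C11 and C11-C4 are drawn single on the left; on the right they are ring bonds of the arene and gain double-bond character. C5-C6 and C4-C7, drawn double on the left, are ring bonds of the same arene on the right. C6 carries the dimethylamide group through its carbonyl carbon, and C4 and C7 carry one cyano group each.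

The class is one in which one molecule becomes two; the two reaction energies told here are taken between the separate, relaxed molecules of the two sides, as the product side's energy less the reactant side's; the level is B3LYP-D3(BJ)/def2-SVP in the gas phase, for geometries and harmonic frequencies too. The correction of this step is -4.9 kcal/mol: its reaction energy is 6.5 kcal/mol in electronic energy and 1.6 kcal/mol with zero-point energy. The correction is a change in zero-point energy, the energy that every vibration keeps even at absolute zero: two molecules made from one have fewer vibrations together than the one had. Over 8,144 computed steps of every class in which one molecule becomes two (up to 24 non-hydrogen atoms), the median correction is -3.8 kcal/mol, four in five from -5.0 kcal/mol to -2.4 kcal/mol; for any such step of a class not counted here: take 3.8 kcal/mol off its electronic reaction energy; margin 1.4 kcal/mol. In this one class 149 steps are counted: median correction -4.4 kcal/mol, four fifths of them between -4.9 kcal/mol and -3.6 kcal/mol; this step lies at the lower end of that range. The finer rule puts the reaction energy with zero-point energy of a further step of the class at its electronic reaction energy less 4.4 kcal/mol, margin 0.8 kcal/mol, as far as that range reaches from the median; such a margin covers the correction alone and says nothing of how accurate either reaction energy is. For this step the coarser estimate is 2.7 kcal/mol, the computed value 1.6 kcal/mol: 1.1 kcal/mol away, inside the coarser rule's margin of 1.4 kcal/mol. With the class known, 6.5 kcal/mol less 4.4 kcal/mol comes to 2.1 kcal/mol, which leaves 0.5 kcal/mol to the computed 1.6 kcal/mol, inside the class's margin of 0.8 kcal/mol; of the two the class's rule lands nearer.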